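The methyl member is `C/[N+:5]([CH2-:8])=[CH:3]\C.CO[C:6]#[C:2]C>>CO[C:6]1=[C:2](C)[C@H:3](C)[N:5](C)[CH2:8]1`, and the vinyl member is `C=C/[CH:3]=[N+:5](\C)[CH2-:8].CO[C:6]#[C:2]C>>C=C[C@@H:3]1[N:5](C)[CH2:8][C:6](OC)=[C:2]1C`.

The two reactions shown share their class: either one, taken from left to right as drawn, is a 1,3-dipolar cycloaddition of an azomethine ylide to an alkyne.

Both left-hand sides hold the same alkyne, with its C2-C6 triple bond, a methoxy group on C6 and a methyl group on C2. Both also hold the same ylide core, the chain C3, N5, C8: C3 is doubly bonded to N5, N5 carries a methyl group and a formal positive charge, and the methylene end C8 carries a formal negative charge. The right-hand side of each reaction is one neutral molecule with a ring of five atoms: N5, C3, C2, C6 and C8. It has two bonds that the left-hand side lacks, C3-C2 and C8-C6. No bond breaks outright: C3-N5 drops to a single bond, C2-C6 drops to a double bond, and the formal charges on N5 and C8 are gone. The one changed group is a methyl group in the methyl member and a vinyl group in the vinyl member. On the left-hand side it is bonded directly to C3, an atom of the C3-N5 double bond. On the right-hand side it is bonded to the same atom, now a ring carbon and stereocentre joined to N5 and C2.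

Lower means more negative or less positive, and a lower member is named only where the two differ by more than 1.0 kcal/mol; both reaction energies are defined alike: the difference between the separate, relaxed molecules of the two sides, with the left-hand side subtracted; neither the kind of energy nor the level changes: each number is an electronic reaction energy at B3LYP-D3(BJ)/def2-SVP; reactants and products keep their gas-phase structures, and the solvent model is applied to these in a single-point calculation.

The methyl member's reaction energy in the gas phase amounts to -94.9 kcal/mol, the vinyl member's to -83.7 kcal/mol; the difference comes to 11.2 kcal/mol, and the lower value belongs to the methyl member.

Taken in a conductor-like polarizable continuum model of toluene, the reaction energy is -93.1 kcal/mol in the methyl member's case and -81.3 kcal/mol in the vinyl member's; the difference comes to 11.8 kcal/mol, and the lower value belongs to the methyl member.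

On paper, the vinyl member's reaction forwards and the methyl member's backwards add up to an exchange, whose energy is the vinyl member's reaction energy less the methyl member's.

On going from the gas phase to the conductor-like model of toluene the reaction energy of the methyl member shifts by +1.8 kcal/mol, the one of the vinyl member by +2.4 kcal/mol; that takes the difference from +11.2 kcal/mol to +11.8 kcal/mol: a change of 0.6 kcal/mol.

For 545 pairs from 374 reactions of the class, the median shift of a reaction energy is 2.3 kcal/mol in size, the median change of a difference 0.4 kcal/mol; eight in ten differences change by 0.8 kcal/mol or less; a lower member is named in the gas phase in 468 pairs; in the conductor-like model of toluene that member stays lower in 462, gives way in none, and the call is too close in 6; this pair was itself counted.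

Given a further pair from this class, no correction is applied: the difference in the gas phase is taken over in the conductor-like model of toluene, and eight times out of ten that misses by 0.8 kcal/mol or less; the ranking is kept in 462 of 468 ranked pairs; one reaction energy alone shifts by 2.3 kcal/mol in the median, at least double the 0.4 kcal/mol of a difference; the accuracy of the continuum model is not what these counts test.

Held against that rule, this pair's difference changes by 0.6 kcal/mol, within the rule's 0.8 kcal/mol; the methyl member stays the lower member, in the gas phase and in the conductor-like model of toluene.

How often such an estimate holds was counted on some computed cases of the class; for further cases it may hold less often.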